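`C=CC[N+:7](=[CH2:6])[O-:4].O=[N+]([O-])/[CH:5]=[CH:9]/C(F)(F)F`

On one molecule, the methylene end C6 is double-bonded to N7, and N7 also carries O4 and an allyl group. N7 bears a formal positive charge and O4 a formal negative charge, so C6, N7 and O4 make up the three-atom unit of the dipole. On the other molecule, C5 and C9 are joined by a double bond. C5 carries the nitro group and C9 carries the trifluoromethyl group, and each of these two carbons also bears one hydrogen. The terminal double bond of the allyl group stands apart from the labelled atoms and appears unchanged on the right of the arrow. The reaction as drawn: `C=CC[N+:7](=[CH2:6])[O-:4].O=[N+]([O-])/[CH:5]=[CH:9]/C(F)(F)F>>C=CC[N:7]1[CH2:6][C@@H:5]([N+](=O)[O-])[C@H:9](C(F)(F)F)[O:4]1`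

The step drawn here, read from left to right, is a 1,3-dipolar cycloaddition of a nitrone to an alkene.

C6-C5 forms and O4-C9 forms, and these two new bonds tie both molecules into one ring of five atoms, running N7, C6, C5, C9, O4 and back to N7. In that ring C6-N7 drops to a single bond and C5-C9 drops to a single bond. The formal charges on N7 and O4 are gone from the drawing of the ring. C5 keeps the nitro group, C9 keeps the trifluoromethyl group, and N7 keeps the allyl group. The transition state of this calculation is endo, with the nitro group as the reference group.

Two conventions come next. The setting, unless another is named: electronic energy, B3LYP-D3(BJ)/def2-SVP, the gas phase, with a barrier measured from the complex of the two partners. Bond orders are Wiberg bond orders in the IAO basis.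

Take the atom pairs C6, C5 and O4, C9. How long are these two contacts near the start of the stretch?

4% into the stretch of the path in which the bonds change, the electronic energy at B3LYP-D3(BJ)/def2-SVP in the gas phase stands at 1.6 kcal/mol above the complex of the two partners; C6-C5 is 2.69 Å long (bond order 0.08), O4-C9 is 2.28 Å long (0.16).

At the transition state the same five atoms, C6, C5, C9, O4 and N7, make up a ring. How high does that transition state stand? The calculation gives a barrier of 7.1 kcal/mol in electronic energy above the complex of the two partners at B3LYP-D3(BJ)/def2-SVP in the gas phase. Beside it stands a barrier of 8.2 kcal/mol in electronic energy above the complex of the two partners at ωB97M-V/def2-TZVP//B3LYP-D3(BJ)/def2-SVP in the gas phase.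

Where does the transition state lie? 50% of the stretch of the path in which the bonds change lies before the transition state. Early or late is judged here by the bond orders: on average the two forming bonds have come 39% of their way at the transition state (early under 40%, late over 60%), which makes it early; the place on the way, in per cent of the stretch, is a second measure. The path has a single stage.

Back to C6, C5, O4 and C9. How long are C6-C5 and O4-C9 as the stretch runs out? 99% into the stretch of the path in which the bonds change, the electronic energy at B3LYP-D3(BJ)/def2-SVP in the gas phase stands at 17.2 kcal/mol below the complex of the two partners; C6-C5 is 1.61 Å long (bond order 0.91), O4-C9 is 1.50 Å long (0.91). The point at 99% of that stretch is not the path's end: its energy stands 5.9 kcal/mol above the minimum at the product end of the path. The step comes out with a reaction energy of -23.1 kcal/mol in electronic energy between the minima at the two ends of the path at B3LYP-D3(BJ)/def2-SVP in the gas phase.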